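The tert-butoxy member is drawn as `C=C/[CH:9]=[CH:2]\[CH:4]=[CH:3]/[CH2:8]OC(C)(C)C>>C=C[CH2:9]/[CH:2]=[CH:4]\[CH:3]=[CH:8]\OC(C)(C)C`, and the 3-furyl member as `C=C/[CH:9]=[CH:2]\[CH:4]=[CH:3]/[CH2:8]c1ccoc1>>C=C[CH2:9]/[CH:2]=[CH:4]\[CH:3]=[CH:8]\c1ccoc1`.

One class holds both reactions shown: taken from left to right as drawn, either one is a [1,5]-sigmatropic hydrogen shift.

Both reactions share one open chain of seven carbon atoms: an unlabelled vinyl end attached at C9, then C2, C4, C3 and C8 in that sequence. On the left-hand side of each reaction, C8 is a saturated carbon carrying H8, another hydrogen and the varied group, and C9 is a doubly bonded carbon with one hydrogen. The chain there has double bonds at C9-C2 and C3-C4. On the right-hand side, the former H8 stands on C9, a saturated carbon between the vinyl end and C2, and C8 is a doubly bonded carbon. H8-C9 is the new bond, and H8-C8 breaks. C8-C3 rises to a double bond, as does C4-C2, while C3-C4 and C2-C9 each drop to a single bond. The one group that is changed stands on C8: a tert-butoxy group, bonded through its oxygen, in the tert-butoxy member, and a furan ring, bonded through a ring carbon, in the 3-furyl member. On both sides of each reaction this group is bonded directly to C8, an atom whose bonds change.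

A difference of 1.0 kcal/mol or less is too close to call; above that, the lower reaction energy is the more negative or less positive one; either member's reaction energy is a difference between the reactant and the product, each at its lowest located minimum: right-hand side less left-hand side; reactants and products keep the structures optimised at B3LYP-D3(BJ)/def2-SVP, at whichever level their energy is computed; the four reaction energies are electronic energies, computed for the gas phase.

At M06-2X/def2-TZVP the tert-butoxy member shows a reaction energy of -1.7 kcal/mol, the 3-furyl member one of -0.3 kcal/mol; the difference comes to 1.4 kcal/mol, and the lower value belongs to the tert-butoxy member.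

The reaction energies at ωB97M-V/def2-TZVP are -2.4 kcal/mol (the tert-butoxy member) and -0.3 kcal/mol (the 3-furyl member): a difference of 2.1 kcal/mol, and the tert-butoxy member lies lower.

Subtracting the tert-butoxy member's reaction energy from the 3-furyl member's gives the energy of a formal exchange: the 3-furyl member's reaction forwards, the tert-butoxy member's backwards.

The shifts from M06-2X/def2-TZVP to ωB97M-V/def2-TZVP are -0.7 kcal/mol (the tert-butoxy member) and 0.0 kcal/mol (the 3-furyl member); the difference reads +1.4 kcal/mol at M06-2X/def2-TZVP and +2.1 kcal/mol at ωB97M-V/def2-TZVP and so changes by 0.7 kcal/mol.

For 243 counted pairs from 139 reactions of the class, a reaction energy shifts by 0.6 kcal/mol in the median, a difference by 0.2 kcal/mol (sizes only); eight in ten differences change by 0.6 kcal/mol at most; ranking is possible at M06-2X/def2-TZVP for 125 pairs: at ωB97M-V/def2-TZVP the ranking comes out the same in 118, opposite in none, too close to call in 7; the pairs counted for the class include this pair.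

Looking ahead to the next pair of this class, take the difference as it stands at M06-2X/def2-TZVP and use that value at ωB97M-V/def2-TZVP: eight pairs out of ten stay within 0.6 kcal/mol; of the 125 ranked pairs the ranking survives in 118; single reaction energies are shifted at least twice as much, 0.6 kcal/mol against 0.2 kcal/mol in the median; whether either level is right in itself, these counts do not say.

Held against that rule, this pair's difference changes by 0.7 kcal/mol, outside the rule's 0.6 kcal/mol; at M06-2X/def2-TZVP as at ωB97M-V/def2-TZVP, the lower reaction energy belongs to the tert-butoxy member.

How often such an estimate holds was counted on some computed cases of the class; for further cases it may hold less often.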